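The forecaster saw the structures, the bonds that change, the level and the medium. It saw no number of the calculation. I begin from the same drawing and write it down: `C[N-:2][N+:4]#[C:1]c1ccc(F)cc1.FC(F)(F)OC[C:3]#[CH:5]>>C[n:2]1[n:4][c:1](-c2ccc(F)cc2)[cH:5][c:3]1COC(F)(F)F`. The step drawn here, read from left to right, is a 1,3-dipolar cycloaddition of a nitrile imine to an alkyne. Partner A is `C[N-:2][N+:4]#[C:1]c1ccc(F)cc1`, which bears C1, N2 and N4, and partner B is `[CH:5]#[C:3]COC(F)(F)F`, which bears C3 and C5.

I commit to the atoms before anything else. N2 carries the methyl group and a formal negative charge. N4 carries a formal positive charge and stands between N2 and C1. N4 and C1 are joined by a triple bond. C1 carries the fluorinated benzene ring. That settles partner A.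

Now partner B. C3 and C5 are joined by a triple bond. C5 is the terminal carbon and holds a hydrogen. C3 carries a methylene group, and that methylene group holds the oxygen of the trifluoromethoxy group. Two bonds form, C1-C5 and N2-C3. The product is drawn with a five-membered ring that holds two adjacent nitrogens.

Next I retrace the forecast. The forecaster judged nitrile imines to be reactive dipoles. It reasoned that the stabilization gained on forming the ring would keep the barrier low. It expected an early transition state. Both forming bonds should still be long there. The forecaster reasoned that large orbital coefficients at C1 and C5 would pair those two atoms. It expected C1-C5 to be the shorter contact. The forecaster argued that the arm on C3 would hold back the approach of N2.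

I leave the reasoning there and open the calculation. The saddle point comes next, and I measure it one contact at a time. I take the carbon-carbon contact. The optimised structure has C1-C5 at 2.31 Å at the transition state. The forecast of 2.20 Å for C1-C5 came out 0.11 Å too short, which counts as a hit.

Now the contact between nitrogen and carbon. The same structure has N2-C3 at 2.52 Å. The forecast of 2.45 Å for N2-C3 came out 0.07 Å too short, which counts as a hit. For scale, the finished ring has C1-C5 at 1.42 Å at the product end of the path and N2-C3 at 1.37 Å.

Distances are one measure, and bonding is another. By bond order is meant the Wiberg bond order in the IAO basis, by charge the IAO charge, at B3LYP-D3(BJ)/def2-SVP. The two new bonds carry a bond order of 0.23 for C1-C5 at the transition state and a bond order of 0.16 for N2-C3. The two drawn triple bonds carry a bond order of 2.06 for C1-N4 and a bond order of 2.64 for C5-C3. How far along the way to the product does that put the new bonds? C1-C5 has covered 17% of the way to its product bond order, and N2-C3 has covered 13% of the way to its product bond order. The two forming bonds have made 15% of their change in bond order on average. The blind forecast that the transition state would be early holds: the saddle point is early.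

Does anything stand between the two ends of the path? Along the path the bonds change in one stage.

Charge is my next question. How much has moved between the partners? Partner A has given up 0.08 e of charge at the transition state, and partner B has taken up 0.08 e of charge at the transition state. I check the two atoms at the ends of partner A. C1 has -0.04 e on C1 at the reactant end of the path and 0.04 e on C1 at the transition state. N2 has -0.29 e on N2 at the reactant end of the path and -0.23 e on N2 at the transition state.

Energy now. What follows is electronic energy at PBE0-D3(BJ)/def2-TZVP on geometries from B3LYP-D3(BJ)/def2-SVP in the gas phase, with each barrier counted from the separated molecules, wherever nothing else is named. What does it cost to bend each partner into its shape at the saddle point? The electronic distortion energy of partner B at B3LYP-D3(BJ)/def2-SVP in the gas phase, 4.7 kcal/mol, is smaller than that of partner A, 9.1 kcal/mol. What does the pair get back from contact? Against the bending stands an electronic interaction energy of -12.6 kcal/mol between the two distorted partners at the transition state at B3LYP-D3(BJ)/def2-SVP in the gas phase.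

Where does the path end? Next comes a reaction energy that comes to -119.3 kcal/mol in electronic energy between the separate, relaxed molecules of the two sides at PBE0-D3(BJ)/def2-TZVP//B3LYP-D3(BJ)/def2-SVP in the gas phase.

One question remains, and it is the height of the pass. For the step as drawn, the calculation has a barrier that comes to 2.9 kcal/mol in electronic energy above the separated molecules at PBE0-D3(BJ)/def2-TZVP//B3LYP-D3(BJ)/def2-SVP in the gas phase. The blind forecast of 11.0 kcal/mol for the barrier in electronic energy above the separated molecules at PBE0-D3(BJ)/def2-TZVP//B3LYP-D3(BJ)/def2-SVP in the gas phase came out 8.1 kcal/mol too high.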